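Problem. Two molecules, `CC(N)=O` and `CCC(C)(O)O`, react to three products: `N[C:3](=[O:7])[CH3:4].C[CH2:5][C:11](C)(O)[OH:1]>>C[C:11](O)=[O:1].C[CH3:5].N[C:3]([OH:7])=[CH2:4]`. How high is the barrier, and what are the lengths of the five forming and breaking bonds at the transition state? The answer is wanted in the following convention. The RGD1 data set reports no path followed from this saddle point at a DFT level; it assigned the saddle point to this reaction with a trained classifier. The saddle point and the energies are the set's: electronic energies at B3LYP-D3/TZVP in the gas phase, each side as the set optimised it, each molecule on its own. Ours, at B3LYP-D3(BJ)/def2-SVP on the set's geometries, are the bond orders (Wiberg, IAO basis) and the IAO charges.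

Solution. What has to be known before anything else is which bonds change, and that can be read off the structures. C5-H4 forms and H1-O7 forms. C4-H4 breaks, O1-H1 breaks and C11-C5 breaks. In the drawn products C4-C3 rises to a double bond, C3-O7 drops to a single bond, and C11-O1 rises to a double bond. The reacting atoms H4, C4, C3, O7, H1, O1, C11 and C5 close a ring of eight atoms at the transition state.

What would one say without a computation? The forecaster reasoned that O7 should accept a proton readily and that the second hydroxyl group on C11 should ease the cleavage. The forecaster argued that cutting a strong, non-polar carbon-carbon bond and delivering a hydrogen to a saturated carbon should be costly, so it expected a barrier above those of ordinary proton transfers. For the proton between the two oxygens the forecaster pictured O1-H1 as somewhat stretched and expected H1-O7 to be noticeably long.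

How high is the climb? The calculation finds a barrier above the separate reactants that comes to 63.8 kcal/mol. On that height: the blind forecast of 47.0 kcal/mol for the barrier was 16.8 kcal/mol too low. What stands on the other side of it? The products come with a reaction energy that comes to 23.9 kcal/mol. The way back has a reverse barrier above the separate products that comes to 39.9 kcal/mol.

Where do the atoms stand? The optimised saddle point shows C5-H4 at 1.46 Å and H1-O7 at 1.49 Å and C4-H4 at 1.39 Å and O1-H1 at 1.05 Å and C11-C5 at 2.45 Å at the transition state. The forecast of 1.30 Å for H1-O7 was 0.19 Å too short. As for the bond that H1 leaves, the forecast of 1.15 Å for O1-H1 was 0.10 Å too long, which counts as a hit.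

How far has each bond changed in this one picture? On the carbon-carbon bond and the proton's old bond: C11-C5 stands at 72% of its change in bond order, and O1-H1 stands at 27% of its change in bond order. For the hydrogen between the two carbons, C4-H4 stands at 49% of its change in bond order, and C5-H4 stands at 43% of its change in bond order. At the transition state, C11-C5 is further along than C4-H4.

In short: a barrier of 63.8 kcal/mol above the separate reactants at B3LYP-D3/TZVP; C5-H4 at 1.46 Å and H1-O7 at 1.49 Å and C4-H4 at 1.39 Å and O1-H1 at 1.05 Å and C11-C5 at 2.45 Å at the transition state. A second calculation, at the more reliable ωB97M-V/def2-TZVP//B3LYP-D3(BJ)/def2-SVP and with each molecule at its lowest located minimum, gives this step a forward barrier of 73.2 kcal/mol.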